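`C[CH:7]=[N+:1]=[N-:4].C[C:5](C)=[CH:6]C1CC1`

I start with what is drawn. The diazo compound carries a methyl group and one hydrogen on its carbon, C7. N1 is the central nitrogen and N4 the terminal one. In the alkene, C5 carries two methyl groups. C6 carries a cyclopropyl group and one hydrogen. The step as drawn:

`C[CH:7]=[N+:1]=[N-:4].C[C:5](C)=[CH:6]C1CC1>>C[C@H:7]1[N:1]=[N:4][C@H:6](C2CC2)[C:5]1(C)C`

The step drawn here, read from left to right, is a 1,3-dipolar cycloaddition of a diazo compound to an alkene.

Two bonds form: C7-C5 and N4-C6. C7-N1 drops to a single bond. C5-C6 drops to a single bond too. The product is a five-membered ring of C7, N1, N4, C6 and C5, with a double bond between N1 and N4.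

How hard should this be? The forecaster reasoned that an alkene with only alkyl groups would have a high-lying empty orbital. It expected a weak interaction between that orbital and the filled orbital of the diazo compound. The forecaster argued that the methyl group on C7 would come into direct contact with the two methyl groups on C5. It expected both effects to push the barrier up.

What about the energy of the whole step? The forecaster reasoned that two pi bonds would be traded for two new sigma bonds. It expected the step to release energy. It thought that the new quaternary carbon would trim the gain.

I fix my frame before the first number: the level is ωB97M-V/def2-TZVP//B3LYP-D3(BJ)/def2-SVP in the gas phase, the energies are given in electronic energy and a barrier is counted from the separated molecules, unless something else is named. I start from a barrier of 18.9 kcal/mol at ωB97M-V/def2-TZVP//B3LYP-D3(BJ)/def2-SVP in the gas phase, in electronic energy, above the separated molecules. The blind forecast of 25.0 kcal/mol for the barrier in electronic energy above the separated molecules at ωB97M-V/def2-TZVP//B3LYP-D3(BJ)/def2-SVP in the gas phase came out 6.1 kcal/mol too high.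

Next on my list is zero-point energy. I write down a barrier of 20.5 kcal/mol at ωB97M-V/def2-TZVP//B3LYP-D3(BJ)/def2-SVP in the gas phase, in electronic energy with zero-point energy, above the separated molecules.

The enthalpy of activation is the enthalpy of the saddle point minus the enthalpy of the separated molecules. Here I note a barrier of 19.6 kcal/mol at ωB97M-V/def2-TZVP//B3LYP-D3(BJ)/def2-SVP in the gas phase, in enthalpy, above the separated molecules. At B3LYP-D3(BJ)/def2-SVP in the gas phase, enthalpy in place of electronic energy moves the barrier, counted from the separated molecules, by 0.7 kcal/mol: the two values count as about the same.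

Free energy is my next stop. I get a barrier of 33.8 kcal/mol at ωB97M-V/def2-TZVP//B3LYP-D3(BJ)/def2-SVP in the gas phase, in free energy (harmonic, 1 atm), above the separated molecules. At B3LYP-D3(BJ)/def2-SVP in the gas phase, free energy (harmonic, 1 atm) in place of electronic energy raises the barrier, counted from the separated molecules, by 14.9 kcal/mol.

Now the low modes. I record a barrier of 34.2 kcal/mol at ωB97M-V/def2-TZVP//B3LYP-D3(BJ)/def2-SVP in the gas phase, in free energy (low modes after Grimme, 1 atm), above the separated molecules.

The standard state comes last. With harmonic modes I take a barrier of 31.9 kcal/mol at ωB97M-V/def2-TZVP//B3LYP-D3(BJ)/def2-SVP in the gas phase, in free energy (harmonic, 1 M), above the separated molecules. With the low modes treated, I settle on a barrier of 32.3 kcal/mol at ωB97M-V/def2-TZVP//B3LYP-D3(BJ)/def2-SVP in the gas phase, in free energy (low modes after Grimme, 1 M), above the separated molecules.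

Where does the step lead? The calculation gives a reaction energy of -35.5 kcal/mol at ωB97M-V/def2-TZVP//B3LYP-D3(BJ)/def2-SVP in the gas phase, in electronic energy, between the minima at the two ends of the path. I also note a reaction energy of -26.5 kcal/mol at B3LYP-D3(BJ)/def2-SVP in the gas phase, in electronic energy, between the minima at the two ends of the path. I add a reaction energy of -39.5 kcal/mol at ωB97M-V/def2-TZVP//B3LYP-D3(BJ)/def2-SVP in the gas phase, in electronic energy, between the separate, relaxed molecules of the two sides. The blind forecast of -31.0 kcal/mol for the reaction energy in electronic energy between the separate, relaxed molecules of the two sides at ωB97M-V/def2-TZVP//B3LYP-D3(BJ)/def2-SVP in the gas phase came out 8.5 kcal/mol too high.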